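Start with the groups on the reacting atoms in `CC(C)/[CH:6]=[CH:2]\[CH2:7][O:1][C:3](C(F)(F)F)=[NH:8]>>CC(C)[C@H:6]([CH:2]=[CH2:7])[NH:8][C:3](C(F)(F)F)=[O:1]`. The isopropyl group stands on C6, one end of a cis alkene. The other alkene carbon, C2, leads to the methylene carbon C7, which is tied to O1. C3 sits between O1 and N8 and carries the trifluoromethyl group. The step drawn here, read from left to right, is a [3,3]-sigmatropic rearrangement of an allylic imidate to an amide (the Overman type).

As drawn, N8-C6 forms and O1-C7 breaks. C2-C6 drops to a single bond, and C7-C2 rises to a double bond. N8-C3 drops to a single bond, and C3-O1 rises to a double bond. At the transition state the reacting atoms form a ring of six atoms, in a chair.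

The forecaster reasoned that no strong charge would build up, so the ring reorganisation should set the barrier. The forecaster reasoned that the cis isopropyl group on C6 would nudge the barrier up. The forecaster expected the trifluoromethyl group to make N8 less nucleophilic and O1-C7 readier to loosen, and it judged that the two effects would roughly cancel. For the overall energy, the forecaster argued that swapping a carbon-nitrogen double bond and a carbon-oxygen single bond for a carbon-oxygen double bond and a carbon-nitrogen single bond should strongly favour the amide. It expected the change from an internal alkene to a terminal one to cost some energy. The forecaster concluded that the amide gain should outweigh this, so the step should run clearly downhill.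

Unless the sentence names something else, read every energy as electronic energy at ωB97M-V/def2-TZVP on geometries from B3LYP-D3(BJ)/def2-SVP in the gas phase and every barrier as measured from the reactant at its lowest located minimum. The bare climb comes to a barrier of 36.8 kcal/mol at ωB97M-V/def2-TZVP//B3LYP-D3(BJ)/def2-SVP in the gas phase, in electronic energy, above the reactant at its lowest located minimum. The blind forecast of 27.0 kcal/mol for the barrier in electronic energy above the reactant at its lowest located minimum at ωB97M-V/def2-TZVP//B3LYP-D3(BJ)/def2-SVP in the gas phase was 9.8 kcal/mol too low.

Zero-point energy comes first, with a barrier of 35.6 kcal/mol at ωB97M-V/def2-TZVP//B3LYP-D3(BJ)/def2-SVP in the gas phase, in electronic energy with zero-point energy, above the reactant at its lowest located minimum. Enthalpy comes next, with a barrier of 35.1 kcal/mol at ωB97M-V/def2-TZVP//B3LYP-D3(BJ)/def2-SVP in the gas phase, in enthalpy, above the reactant at its lowest located minimum. The enthalpy of activation is the heat content of the transition state minus that of the reactant, with zero-point and thermal terms included. Free energy then stands at a barrier of 38.3 kcal/mol at ωB97M-V/def2-TZVP//B3LYP-D3(BJ)/def2-SVP in the gas phase, in free energy (harmonic, 1 atm), above the reactant at its lowest located minimum. A separate treatment of the low modes gives a barrier of 37.0 kcal/mol at ωB97M-V/def2-TZVP//B3LYP-D3(BJ)/def2-SVP in the gas phase, in free energy (low modes after Grimme, 1 atm), above the reactant at its lowest located minimum. The standard state is the remaining switch, with a barrier of 38.3 kcal/mol at ωB97M-V/def2-TZVP//B3LYP-D3(BJ)/def2-SVP in the gas phase, in free energy (harmonic, 1 M), above the reactant at its lowest located minimum. Its low-mode partner is a barrier of 37.0 kcal/mol at ωB97M-V/def2-TZVP//B3LYP-D3(BJ)/def2-SVP in the gas phase, in free energy (low modes after Grimme, 1 M), above the reactant at its lowest located minimum.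

Turning from the kind of energy to the method, keeping the structures of the saddle point and of the minima on both sides as B3LYP-D3(BJ)/def2-SVP gave them, the barrier in electronic energy above the reactant at its lowest located minimum in the gas phase is 30.6 kcal/mol at B3LYP-D3(BJ)/def2-SVP, 31.0 kcal/mol at B3LYP-D3(BJ)/def2-TZVP, 38.9 kcal/mol at M06-2X/def2-TZVP, 35.1 kcal/mol at PBE0-D3(BJ)/def2-SVP and 36.8 kcal/mol at ωB97M-V/def2-TZVP. Taking these in turn, with B3LYP-D3(BJ)/def2-SVP as the reference, B3LYP-D3(BJ)/def2-TZVP//B3LYP-D3(BJ)/def2-SVP moves the barrier, counted from the reactant at its lowest located minimum, by no more than 0.4 kcal/mol, in electronic energy in the gas phase: the two values count as about the same. Next, with B3LYP-D3(BJ)/def2-SVP as the reference, PBE0-D3(BJ)/def2-SVP//B3LYP-D3(BJ)/def2-SVP gives a barrier, counted from the reactant at its lowest located minimum, that is 4.5 kcal/mol higher, in electronic energy in the gas phase. Then, with B3LYP-D3(BJ)/def2-SVP as the reference, M06-2X/def2-TZVP//B3LYP-D3(BJ)/def2-SVP gives a barrier, counted from the reactant at its lowest located minimum, that is 8.3 kcal/mol higher, in electronic energy in the gas phase.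

Now to where the step leads. The path closes with a -26.3 kcal/mol reaction energy at B3LYP-D3(BJ)/def2-SVP in the gas phase, in electronic energy, between the minima at the two ends of the path. The same ends carry a -25.2 kcal/mol reaction energy at ωB97M-V/def2-TZVP//B3LYP-D3(BJ)/def2-SVP in the gas phase, in electronic energy, between the minima at the two ends of the path. The step also shows a -18.6 kcal/mol reaction energy at ωB97M-V/def2-TZVP//B3LYP-D3(BJ)/def2-SVP in the gas phase, in electronic energy, between the reactant and the product, each at its lowest located minimum. The blind forecast of -15.0 kcal/mol for the reaction energy in electronic energy between the reactant and the product, each at its lowest located minimum at ωB97M-V/def2-TZVP//B3LYP-D3(BJ)/def2-SVP in the gas phase was 3.6 kcal/mol too high.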